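The bonds to be made and broken are read from the labelled reaction, `C[C:2](=[O:10])[CH:4]=[C:9]=[O:7].FC(F)(F)c1cccc([CH:6]=[O:1])c1>>C[C:2]1=[CH:4][C:9](=[O:7])[O:1][C@H:6](c2cccc(C(F)(F)F)c2)[O:10]1`. The step drawn here, read from left to right, is a [4+2] cycloaddition of an alpha-oxoketene with a carbonyl compound to a 1,3-dioxin-4-one. Two bonds have to be made, O10-C6 and C9-O1, and no atom pair loses its bond altogether. In the ketene partner, `C[C:2](=[O:10])[CH:4]=[C:9]=[O:7]`, the ketone carbon C2 bears a methyl group, is doubly bonded to O10 and is joined by a single bond to C4. C4 bears one hydrogen and is doubly bonded to the ketene carbon C9, which in turn is doubly bonded to O7. The reacting chain of this molecule runs O10, C2, C4, C9: four atoms, with a double bond at each end and a single bond in the middle. The other molecule, `FC(F)(F)c1cccc([CH:6]=[O:1])c1`, is an aldehyde. Its carbon C6 bears one hydrogen and an aromatic ring and is doubly bonded to O1, and that ring carries a trifluoromethyl group meta to C6. The two ends of the chain meet the two atoms of this carbonyl group: O10 attaches to C6 and C9 attaches to O1. O10-C2 drops to a single bond, as do C4-C9 and C6-O1, and C2-C4 rises to a double bond. What is new in `C[C:2]1=[CH:4][C:9](=[O:7])[O:1][C@H:6](c2cccc(C(F)(F)F)c2)[O:10]1` is a six-membered ring of C2, C4, C9, O1, C6 and O10, with a double bond between C2 and C4. C6 now bears two ring oxygens, its hydrogen and the aryl group, while C9 bears O1 in the ring and O7 outside it as a carbonyl oxygen. Both barriers are electronic energies in the gas phase, counted from the complex of the two partners, on geometries from B3LYP-D3(BJ)/def2-SVP. At B3LYP-D3(BJ)/def2-SVP the saddle point lies 1.8 kcal/mol below the separated molecules and above the complex to which they first bind, 9.2 kcal/mol below them: the barriers here count from that complex. The depth of the complex is no sharp number here: in a double-zeta basis close partners borrow each other's basis functions, and that lowers both the complex and the transition state by a few kcal/mol against the separated molecules. Between B3LYP-D3(BJ)/def2-SVP and ωB97M-V/def2-TZVP this step's barrier moves by +3.4 kcal/mol: from 7.4 kcal/mol to 10.8 kcal/mol. Over 248 steps of the class, computed alike, that change has a median of +3.2 kcal/mol; its middle eight tenths run from +2.1 kcal/mol to +3.8 kcal/mol: this step lies inside that span. What to allow for on a next step of this class computed alike: 1.1 kcal/mol around the barrier at B3LYP-D3(BJ)/def2-SVP with the class's median added, as in eight of ten or more of these steps. For this step the sum is 10.6 kcal/mol and the barrier at ωB97M-V/def2-TZVP 10.8 kcal/mol: 0.2 kcal/mol apart, within the allowance; without the median added the miss is 3.4 kcal/mol; this step is itself among the 248 steps counted.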